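The forecaster thought first of a methyl group handed from one nitrogen to another inside a single molecule. The drawn structures show this much. In the reactant `C=[N+:8](/C([O-])=[N:4]/O)[CH3:5]` the methyl carbon C5 sits on N8, which carries a formal positive charge and a methylene group. N8 is bonded to a carbon that bears the negatively charged oxygen and is doubly bonded to N4, and N4 carries a hydroxyl group. In the product `C=[N:8]C(=O)[N:4](O)[CH3:5]` the formal charges are gone, a carbonyl group is drawn, and the methyl group sits on N4. Two bonds change: C5-N8 breaks and C5-N4 forms. One carbon lies between the two nitrogens, so the reacting atoms close a ring of four atoms at the saddle point.

The forecaster reasoned that both nitrogens were electronically well set up for the handover. It reasoned that N4 should be a willing nucleophile, fed by the negative oxygen. It thought that the cationic N8 should be a good leaving group, since it would end as a neutral imine. The cost, in the forecaster's view, would lie in the geometry. The forecaster pictured a very acute angle at C5 where a displacement at a methyl carbon would want a straight line. The forecaster judged four-centre alkyl shifts to be expensive, but it expected the pull of the opposite charges to keep this barrier under what neutral cases would demand. The forecaster assumed a product much more stable than the reactant, and it concluded that the transition state should be early. The forecaster therefore expected C5-N8 to be stretched only moderately, and it expected C5-N4 to be still long.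

Now the geometry of the saddle point. The calculation gives 2.24 Å for C5-N4 and 2.13 Å for C5-N8 at the transition state. A word on the bookkeeping of bonds: the bond orders are of Wiberg's kind, in the IAO basis and the charges are IAO charges, at B3LYP-D3(BJ)/def2-SVP on the data set's geometries. The methyl carbon is tied to both nitrogens there, with a C5-N8 bond order of 0.39 at the transition state and a C5-N4 bond order of 0.34. On how far each bond has changed: C5-N8 has made 61% of its change in bond order, and C5-N4 has made 34% of its change in bond order. For the pair as a whole, on average the two forming and breaking bonds stand at 47% of their change in bond order.

Next the energies, and a word on how they are counted: barriers are counted from the reactant as the data set optimised it on its own; unless something else is named they are given in electronic energy, in the gas phase, at B3LYP-D3/TZVP. Bond orders and charges are ours, at B3LYP-D3(BJ)/def2-SVP on the geometries of the RGD1 data set; the energies are that set's own, at B3LYP-D3/TZVP; the set assigned the saddle point to this reaction with a trained classifier, and it reports no path followed from it at a DFT level. For the forward step the calculation gives a 52.6 kcal/mol barrier in electronic energy at B3LYP-D3/TZVP in the gas phase (above the reactant as the data set optimised it on its own). For the two sides set against each other it gives a reaction energy of -19.8 kcal/mol in electronic energy at B3LYP-D3/TZVP in the gas phase (between the molecules of the two sides, each as the data set optimised it on its own). For the way back it gives a reverse barrier of 72.3 kcal/mol in electronic energy at B3LYP-D3/TZVP in the gas phase (above the product as the data set optimised it on its own).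

That leaves the verdicts, item by item. On the forming bond: the blind forecast of 2.15 Å for C5-N4 at the transition state was 0.09 Å too short, which counts as a hit. On the breaking bond: the forecast of 2.02 Å for C5-N8 was 0.11 Å too short, which counts as a hit. On the look of the saddle point: the blind forecast that the transition state would be early does not hold: the saddle point is central. On the height of the barrier: the blind forecast of 38.0 kcal/mol for the barrier in electronic energy at B3LYP-D3/TZVP in the gas phase (above the reactant as the data set optimised it on its own) was 14.6 kcal/mol too low.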